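Which bonds have to be made and broken in `C[S@@:5]([CH2:8][CH3:3])=[N:6]S(=O)(=O)c1ccoc1>>[CH2:3]=[CH2:8].C[S:5][NH:6]S(=O)(=O)c1ccoc1`, and between which named atoms?

The step drawn here, read from left to right, is a syn elimination of a sulfilimine over five centres, the nitrogen taking the beta hydrogen, giving an alkene and a sulfenamide.

H3-N6 forms, while H3-C3 and C8-S5 break. The reactant `[CH3:3][CH2:8][S@:5](C)=[N:6]S(=O)(=O)c1ccoc1` is a sulfilimine. Its sulfur S5 carries a methyl group, an ethyl group attached through C8, and N6 by a bond drawn double. C3 is the methyl end of that ethyl group, and H3 is one of its three hydrogens. S5 is drawn as a stereocentre. N6 carries no hydrogen in the reactant; its other substituent is a sulfonyl group, which bears a furan ring through a ring carbon that is not adjacent to the ring oxygen.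

C3-C8 rises to a double bond, and these two carbons make up the ethene `[CH2:3]=[CH2:8]`. In the other product, the sulfenamide `C[S:5][NH:6]S(=O)(=O)c1ccoc1`, S5 bears the methyl group and a single bond to N6, and N6 now bears the former H3 beside the sulfonyl group.

Both barriers start from the reactant at its lowest located minimum; B3LYP-D3(BJ)/def2-SVP, gas phase, is the level of geometries, harmonic frequencies and energies alike; in this class one molecule passes through the saddle point.

To the electronic barrier is added the change in zero-point energy, the energy that a molecule's vibrations keep even at absolute zero.

This step's correction, -3.5 kcal/mol, is the barrier with zero-point energy, 18.9 kcal/mol, less the electronic barrier, 22.4 kcal/mol.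

Four in five of 95 counted steps of the class show a correction from -3.9 kcal/mol to -3.5 kcal/mol, median -3.7 kcal/mol; this step's correction lies at the upper end of that range.

A margin of 0.2 kcal/mol around the electronic barrier less 3.7 kcal/mol took in at least four in five of these steps: keep it for a further step.

On this step the rule predicts 18.7 kcal/mol, the calculation finds 18.9 kcal/mol, 0.2 kcal/mol away, inside the margin. On the same geometries the more reliable ωB97M-V/def2-TZVP gives this step an electronic barrier of 34.6 kcal/mol.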